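Begin at the reactant end of the path, before any bond has started to change, and take the whole step as drawn: `CC(C)/[N:2]=[CH:1]/[O:8][c:3]1ccccc1>>CC(C)[N:2]([CH:1]=[O:8])[c:3]1ccccc1`. The step drawn here, read from left to right, is a Chapman rearrangement.

What are you looking at on the left? The molecule `CC(C)/[N:2]=[CH:1]/[O:8][c:3]1ccccc1` is an imidate, and you can read it along its chain. An isopropyl group sits on N2, N2 is double-bonded to C1, C1 carries one hydrogen and is singly bonded to O8, and O8 is bonded to C3, a carbon of the phenyl ring.

And on the right? The molecule `CC(C)[N:2]([CH:1]=[O:8])[c:3]1ccccc1` is a formamide. It holds exactly the atoms of the reactant, and the two are isomers. N2 now carries three carbons: that of the isopropyl group, C3 of the phenyl group and C1 of the formyl group. C1 has kept its hydrogen and is double-bonded to O8.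

Which bonds must change? Compare the two drawings atom by atom. The bond that forms is C3-N2. The bond that breaks is C3-O8. Both belong to C3, so this one ring carbon changes partner: it is bound to oxygen on the left and to nitrogen on the right. The drawing also changes between C1, N2 and O8: C1-N2 drops to a single bond and O8-C1 rises to a double bond. O8 and N2 are bonded to C1 on both sides of the arrow, so C3 passes between two atoms attached to the same carbon.

What does each reacting atom bear? C3 has two ring carbons next to it, each with a hydrogen, and the phenyl group carries no substituent anywhere on its ring. N2 bears the isopropyl group, bound through its central carbon, which holds two methyl groups. C1 bears a hydrogen and no carbon group. O8 has C1 and C3 as its neighbours on the left, and C1 alone on the right.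

What of the ring itself? Its six carbons appear on both sides as the same phenyl group. No formal charge stands on either side.

Energies are electronic, at B3LYP-D3(BJ)/def2-SVP in the gas phase, counted from the minimum at the reactant end of the path; how far a bond has come means the share made of its change in Wiberg bond order between the path's two ends. 45.5 kcal/mol up to the saddle point, -17.4 kcal/mol from end to end of the path. The saddle point has C3-N2 at 1.90 Å (bond order 0.48) and C3-O8 at 1.78 Å (bond order 0.52). At the saddle point the two forming and breaking bonds have come 48% of their way on the mean; its class, 144 steps computed alike, has a median of 46%, with eight of ten from 45% to 47%: this step lies at the upper edge of that span, within a point of its end. Cut in two at their median reaction energy, -18.8 kcal/mol, these steps stand so: the more downhill half has its saddle points at a median of 46%, the other half at 46%: within a point of each other: in this class the two halves do not part; this step is of the less downhill half. Its class beside two others computed alike, in the order of their median reaction energies; each gives that median and the median of how far the bonds have come at the saddle points: 30 steps of the kind a gas-phase four-centre addition of a single alcohol molecule across the two carbons of a ketene: -38.7 kcal/mol, 46%; this step's own class, 144 steps: -18.8 kcal/mol, 46%; 35 steps of the kind a 1,5-shift of an acyl group from oxygen to nitrogen: -6.4 kcal/mol, 37%. A next step of this step's class has one point to allow for around the class's median: eight of ten or more of its steps keep within that.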